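The forecaster saw the drawn structures, the bonds that change, and the method to be used. It saw no computed energy, no geometry and no bond order. The starting material is `CC(N)[C:6](=O)[CH2:7][CH2:1][NH2:3]`, a ketone whose carbonyl carbon C6 carries a two-carbon chain, C7 then C1, ending in the amine nitrogen N3. The products are the amide `CC(N)[C:6](=O)[NH2:3]` and ethylene, `[CH2:7]=[CH2:1]`. Reading one side against the other, C6-N3 forms, C7-C6 breaks and C1-N3 breaks. The drawn structures also show that C7-C1 rises to a double bond. The four atoms N3, C1, C7 and C6 are joined in a chain, so a ring closes when nitrogen reaches the carbonyl carbon.

The forecaster reasoned that a four-centre fragmentation of this kind lacks the orbital phasing that makes six-centre shifts easy. It expected the nitrogen lone pair to help by donating into the carbonyl group on approach. The forecaster judged that this help would be outweighed by the cost of forcing the atoms into a puckered four-membered arrangement while a strong carbon-carbon bond is given up, so the barrier should be very high. For the geometry, the forecaster argued that attack on a carbonyl would be the easier part, so the new bond to nitrogen should be fairly advanced at the saddle point. The bond from the carbonyl carbon to the chain was expected to be stretched but still partly present, since the forecaster thought its loss would be the costly event and would be paced by the strengthening of the bond between the two chain carbons. The forecaster assumed that the overall reaction should be close to thermoneutral, and it reasoned that the saddle point should therefore sit in the middle of the path.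

Now to the optimised saddle point, where the reacting atoms form a ring of four atoms and the path runs in one stage. The new bond comes out with a C6-N3 distance of 1.56 Å at the transition state, on its way to a C6-N3 distance of 1.36 Å at the product end of the path. The blind forecast of 1.95 Å for C6-N3 at the transition state was 0.39 Å too long. The carbon-carbon bond that is given up starts from a C7-C6 distance of 1.53 Å at the reactant end of the path, and the saddle point shows a C7-C6 distance of 2.04 Å at the transition state. For this distance, the forecast of 2.15 Å for C7-C6 was 0.11 Å too long, which counts as a hit. The third bond of the ring, from nitrogen to the chain, goes from a C1-N3 distance of 1.46 Å at the reactant end of the path to a C1-N3 distance of 1.90 Å at the transition state.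

How far has each bond come in terms of electrons? A word on definitions: charges are IAO charges and bond orders are Wiberg bond orders in the IAO basis, at B3LYP-D3(BJ)/def2-SVP. By that count C6-N3 has made 66% of its change in bond order at the transition state, C7-C6 has made 57% of its change in bond order and C1-N3 has made 52% of its change in bond order. The future ethylene bond has a bond order of 1.31 for C7-C1. Across the set, the three forming and breaking bonds have made 59% of their change in bond order on average, and the analysis reports a synchronicity of 0.94 at the transition state. As to where the saddle point lies on the path, the blind forecast that the transition state would be central holds: the saddle point is central.

That leaves the energies, and here barriers are counted from the minimum at the reactant end of the path; unless something else is named they are given in electronic energy, in the gas phase, at ωB97M-V/def2-TZVP//B3LYP-D3(BJ)/def2-SVP. The two ends of the path are linked by a reaction energy in electronic energy between the minima at the two ends of the path at ωB97M-V/def2-TZVP//B3LYP-D3(BJ)/def2-SVP in the gas phase that comes to 1.3 kcal/mol. Getting over the four-membered saddle point costs a 61.0 kcal/mol barrier in electronic energy above the minimum at the reactant end of the path at ωB97M-V/def2-TZVP//B3LYP-D3(BJ)/def2-SVP in the gas phase. Against that figure, the blind forecast of 75.0 kcal/mol for the barrier in electronic energy above the minimum at the reactant end of the path at ωB97M-V/def2-TZVP//B3LYP-D3(BJ)/def2-SVP in the gas phase was 14.0 kcal/mol too high.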